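The 4-fluorophenyl member: `C[C:3]([CH3:5])=[CH:10][CH-:6][N+:2]#[C:1]c1ccc(F)cc1>>C[C:3](=[CH2:5])/[CH:10]=[CH:6]\[N:2]=[CH:1]\c1ccc(F)cc1`

The cyano member: `C[C:3]([CH3:5])=[CH:10][CH-:6][N+:2]#[C:1]C#N>>C[C:3](=[CH2:5])/[CH:10]=[CH:6]\[N:2]=[CH:1]\C#N`

The pair shown is made of two reactions of a single class: each time, from left to right as drawn, a [1,6] shift of hydrogen from a methyl group, cis to the dipole on the far carbon of the vinyl group, to the nitrile carbon of a C-vinyl nitrile ylide, giving a 2-azatriene.

In both reactions the six atoms C5, C3, C10, C6, N2 and C1 form one unbranched chain on each side, in that order. On the left-hand side stands the nitrile ylide: C5 is a methyl carbon holding H5, C3 carries a second methyl group and a double bond to C10, C6 bears a formal negative charge, N2 bears a formal positive charge, and a triple bond joins N2 to C1. On the right-hand side stands the azatriene, neutral as drawn. It has one bond that the left-hand side has not, H5-C1, and it has lost one, H5-C5, which leaves C5 as a methylene end. Along the chain, C5-C3 rises to a double bond, C10-C6 rises to a double bond, and C3-C10 drops to a single bond. The link between N2 and C1 is a double bond on the right-hand side. The one group that differs is the substituent on C1: a 4-fluorophenyl group in the 4-fluorophenyl member, a cyano group in the cyano member. On both sides of each reaction that group is bonded directly to C1, so it stands on an atom whose bonds change, at the end of the chain opposite C5.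

A reaction energy is, for both members, the difference between the reactant and the product, each at its lowest located minimum, left-hand side subtracted from right-hand side; the four numbers rest on the structures optimised in the gas phase; reaction energies are ranked with their signs, the more negative being the lower, and not ranked at 1.0 kcal/mol or less apart; the four reaction energies are electronic energies, computed at B3LYP-D3(BJ)/def2-SVP.

For the reaction energy in the gas phase the calculation returns -24.7 kcal/mol for the 4-fluorophenyl member and -21.4 kcal/mol for the cyano member; the difference comes to 3.3 kcal/mol, and the lower value belongs to the 4-fluorophenyl member.

In a conductor-like polarizable continuum model of toluene the reaction energy of the 4-fluorophenyl member is -24.4 kcal/mol and that of the cyano member -21.3 kcal/mol; the difference comes to 3.1 kcal/mol, and the lower value belongs to the 4-fluorophenyl member.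

Run the cyano member's reaction forwards and the 4-fluorophenyl member's backwards, on paper: the energy of that exchange is the cyano member's reaction energy less the 4-fluorophenyl member's.

From the gas phase to the conductor-like model of toluene, +0.3 kcal/mol is the shift of the 4-fluorophenyl member's reaction energy and +0.1 kcal/mol that of the cyano member's: the difference goes from +3.3 kcal/mol to +3.1 kcal/mol, a change of 0.2 kcal/mol.

For 123 counted pairs from 113 reactions of the class, by size, reaction energies shift by 0.2 kcal/mol in the median and differences change by 0.2 kcal/mol; eight in ten differences change by no more than 0.3 kcal/mol; a lower member can be named in the gas phase in 88 pairs: in the conductor-like model of toluene the same member is lower in 82, the other in none, and the call is too close in 6; the pairs counted for the class include this pair.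

For a pair of the class that was not counted, estimate the difference in the conductor-like model of toluene by the one in the gas phase; eight times out of ten the two lie within 0.3 kcal/mol; the ranking is kept in 82 of 88 ranked pairs; here the difference is no steadier than a single reaction energy, whose median shift is 0.2 kcal/mol against 0.2 kcal/mol; the accuracy of the continuum model is not what these counts test.

This pair's own difference changes by 0.2 kcal/mol between the two settings, within the rule's 0.3 kcal/mol; the ranking is the same both times: the 4-fluorophenyl member lies lower in the gas phase and in the conductor-like model of toluene.

How often such an estimate holds was counted on some computed cases of the class; for further cases it may hold less often.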